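Look at the atoms that react in `C[C:2](C)=[NH:8].[H]/[N:4]=[CH:3]\N>>C[C:2]1(C)[NH:8][CH:3](N)[NH:4]1`: two methyl groups sit on C2, and an amino group and a hydrogen sit on C3. A class means here the same pattern of bonds that form, break or change their order, between the same elements; its members are steps of two public data sets, computed anew. What are the two molecules? On the left you have the imine of acetone: C2 is joined by a double bond to N8, N8 carries one hydrogen, and C2 carries no hydrogen at all. Beside it you have formamidine: C3 is joined by a double bond to N4, and N4 carries one hydrogen. The amino group on C3 takes no part in the bonds that change. Each molecule therefore brings one carbon-nitrogen double bond, and neither carries a formal charge as drawn. Which atoms meet? Follow the labels across the arrow: C2 of the imine meets N4 of formamidine, and C3 of formamidine meets N8 of the imine. The new bonds are C2-N4 and N8-C3, so two bonds form and no bond breaks. C2-N8 drops to a single bond, and C3-N4 drops to a single bond. What do the reacting atoms look like at the saddle point? There C2, N4, C3 and N8 form a ring of four atoms. The product holds a new four-membered ring in which carbon and nitrogen alternate: C2 bears its two methyl groups, C3 bears its amino group and a hydrogen, and N4 and N8 each bear one hydrogen. Gas phase, electronic energies, barriers from the separated molecules; the geometries come from B3LYP-D3(BJ)/def2-SVP. This step's barrier is 48.0 kcal/mol at B3LYP/def2-SVP and 42.7 kcal/mol at B3LYP-D3(BJ)/def2-SVP: it moves by -5.3 kcal/mol. The class's own record, 31 steps computed alike: a median move of -6.5 kcal/mol, eight of ten from -6.9 kcal/mol to -5.5 kcal/mol: this step lies over the upper end of that span. The barrier at B3LYP/def2-SVP with the class's median added came within 1.0 kcal/mol of the barrier at B3LYP-D3(BJ)/def2-SVP in eight of ten or more of these steps: allow for as much on a next step of the class. For this step the sum did not come within the allowance: 41.5 kcal/mol, 1.2 kcal/mol from its barrier at B3LYP-D3(BJ)/def2-SVP; taken as it is, the barrier at B3LYP/def2-SVP misses that at B3LYP-D3(BJ)/def2-SVP by 5.3 kcal/mol; this step is itself among the 31 steps counted.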